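`C[O:9][C:3][CH3:1]`

H1-C3 and H1-C1 are the two bonds to make and break, and you can find both in the reaction as drawn: `C[O:9][C:3][CH3:1]>>C[O:9][CH:3]=[CH2:1]`. As drawn, from left to right, this step is a 1,2-shift of hydrogen in a singlet carbene.

So what are you looking at on the left? The reactant is methoxy(methyl)carbene, and its carbene carbon is C3. It has two neighbours, O9 and C1, and it bears no hydrogen. What sits on those neighbours? O9 carries a methyl group, giving C3 a methoxy group on one side. C1 is itself a methyl carbon with three hydrogens, and H1 is one of those three.

And on the right? The product is methyl vinyl ether. C3 now bears the former H1 as well as O9 and C1, and C1 has become a methylene end with two hydrogens.

Now walk through the changes one at a time. H1-C3 is the new bond, and it gives the carbene carbon its hydrogen. H1-C1 breaks, and that takes one hydrogen from C1. C1-C3 rises to a double bond. That makes one bond formed, one broken and one whose drawn order changes.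

Can you check this by counting? Take the hydrogens: C1 goes from three to two, C3 goes from none to one, and the methyl group on O9 keeps its three. Then take the bonds at C3. On the left there are two, as drawn. On the right there is a single bond to H1, a single bond to O9 and a double bond to C1.

What about the oxygen? C3-O9 is drawn as a single bond on both sides, and O9 keeps its methyl group. Neither structure carries a formal charge, and reactant and product hold the same atoms, connected differently. The moving atom is H1, and the two atoms it joins, C1 and C3, are bonded to each other on both sides of the arrow.

A bond's progress is the share made of its change in Wiberg bond order from end to end of the path; the energies, electronic, in the gas phase, at B3LYP-D3(BJ)/def2-SVP, count from the minimum at the reactant end of the path. This step's barrier is 22.1 kcal/mol and its reaction energy -50.0 kcal/mol. The saddle point has H1-C3 at 1.31 Å (bond order 0.46) and H1-C1 at 1.34 Å (bond order 0.45). 50%: so far, on the mean, the two forming and breaking bonds have come at the saddle point; over 74 steps of the class, computed alike, the median is 48%, and the middle eight tenths run from 38% to 52%: this step lies inside that span. Of these steps the half with a reaction energy of -53.6 kcal/mol or under has its saddle points at a median of 44%, the other half at 51%: in this class the bonds have come less far at the saddle points of the more downhill steps; this step is of the less downhill half. Beside two other classes computed alike, from the most downhill on, each with its median reaction energy and the median of how far the bonds have come at its saddle points: this step's own class, 74 steps: -53.6 kcal/mol, 48%; 124 steps of the kind a transfer of two hydrogens from formic acid to a carbonyl group, drawn as one step: -17.4 kcal/mol, 42%; 167 steps of the kind a [1,7]-sigmatropic hydrogen shift: -1.8 kcal/mol, 49%. Eight of ten or more of the steps of this step's class keep within 10 points of its median; allow for as much on a next step of the class; less far the more downhill that next step is.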